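`C[NH:5][CH2:4][NH:7][N:9]=O`

Four atoms, C4, N5, N9 and N7, form the ring in which every bond change of this step takes place at the saddle point. The reactant `C[NH:5][CH2:4][NH:7][N:9]=O` is an open chain: the methylene carbon C4 carries the methylamino nitrogen N5 on one side and N7 on the other, and N7 in turn bears the nitroso nitrogen N9. The products are `[NH:7]=[CH2:4]` and `C[NH:5][N:9]=O`. Reading the two sides against each other, the nitroso group changes its nitrogen partner. N5-N9 forms, C4-N5 breaks and N7-N9 breaks, while C4-N7 rises to a double bond in the imine fragment. The whole event is written as `C[NH:5][CH2:4][NH:7][N:9]=O>>[NH:7]=[CH2:4].C[NH:5][N:9]=O`.

The saddle point and the minima on both sides of it were optimised at B3LYP-D3(BJ)/def2-SVP in the gas phase; each further level enters as a single point on those same structures. Two questions are then open for this case. How high is the barrier of this exchange? And by how much does the number differ when another of these levels evaluates the same structures? A convention is needed before any energy is quoted: unless something else is named, an energy here is an electronic energy at B3LYP-D3(BJ)/def2-SVP in the gas phase, and a barrier is counted from the minimum at the reactant end of the path.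

The shifts come ahead of the absolute values. The dispersion term is taken by itself: at B3LYP-D3(BJ)/def2-SVP, in electronic energy, the D3(BJ) dispersion term moves the barrier, counted from the minimum at the reactant end of the path, by 0.3 kcal/mol, which counts as about the same. For the second level in the series, in electronic energy in the gas phase, the change from B3LYP-D3(BJ)/def2-SVP to M06-2X/def2-TZVP//B3LYP-D3(BJ)/def2-SVP raises the barrier, counted from the minimum at the reactant end of the path, by 7.3 kcal/mol. For the third, in electronic energy in the gas phase, the change from B3LYP-D3(BJ)/def2-SVP to ωB97M-V/def2-TZVP//B3LYP-D3(BJ)/def2-SVP raises the barrier, counted from the minimum at the reactant end of the path, by 5.1 kcal/mol. What is shown by these statements concerns this one saddle point and these levels; nothing here ranks them against one another as descriptions of the reaction.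

The reaction energies are treated separately, in the same order of levels. At the geometry's own level the calculation yields a 17.8 kcal/mol reaction energy in electronic energy between the minima at the two ends of the path at B3LYP-D3(BJ)/def2-SVP in the gas phase. With the dispersion term left out, the result is a 15.4 kcal/mol reaction energy in electronic energy between the minima at the two ends of the path at B3LYP/def2-SVP//B3LYP-D3(BJ)/def2-SVP in the gas phase. The next single point returns a 19.2 kcal/mol reaction energy in electronic energy between the minima at the two ends of the path at M06-2X/def2-TZVP//B3LYP-D3(BJ)/def2-SVP in the gas phase. The remaining one returns a 17.5 kcal/mol reaction energy in electronic energy between the minima at the two ends of the path at ωB97M-V/def2-TZVP//B3LYP-D3(BJ)/def2-SVP in the gas phase.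

There remain the barriers themselves, which any citation of this step has to attach to a named level. For the exchange of the nitroso group from N7 to N5, the barrier in electronic energy above the minimum at the reactant end of the path in the gas phase, always with the saddle point and the minima on both sides as optimised at B3LYP-D3(BJ)/def2-SVP, comes to 65.1 kcal/mol at B3LYP-D3(BJ)/def2-SVP, 65.4 kcal/mol at B3LYP/def2-SVP, 72.4 kcal/mol at M06-2X/def2-TZVP and 70.1 kcal/mol at ωB97M-V/def2-TZVP.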